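Student: If I had only the drawn structures of this fragmentation, what would I estimate for its barrier and its transition state, and what does the calculation say?

The forecaster thought at once of a hydroxyl group handed over inside a small ring of reacting atoms. Let me put the structures down so that you can see what it was looking at. The reactant is `[H]/N=[CH:6]\[CH2:8][CH:3](C(C)O)[OH:7]`. The products are the alkene `CC(O)[CH:3]=[CH2:8]` and `[H]/N=[CH:6]\[OH:7]`. In the reactant O7 sits on C3, C3 is bonded to C8, and C8 is bonded to the imine carbon C6. In the products O7 sits on C6. So C6-O7 forms, C8-C6 breaks and C3-O7 breaks, while C3-C8 rises to a double bond. At the transition state the reacting atoms form a ring of four atoms.

Now the reasoning. The forecaster reasoned that no hydrogen transfer would help such a shift. It reasoned that two sigma bonds would have to stretch before the new carbon-oxygen bond could be well formed, and that the ring geometry would keep the orbitals from aligning well. The barrier was therefore expected to lie above what six-centre pericyclic steps cost. The forecaster thought that the imine on C6 could take up some donation from the oxygen, and that this would ease the barrier slightly against a bare alkyl shift. To the forecaster both products looked closed-shell and reasonably stable, so it expected a reaction energy close to zero or mildly positive. From that it inferred that the transition state should be central. The forming bond to oxygen was expected to be long at that point, because the forecaster thought oxygen bonds slowly in such a geometry. The breaking carbon-carbon bond was expected to be stretched somewhat further than the new bond is long.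

The energies are electronic energies at B3LYP-D3/TZVP in the gas phase, each side as the set optimised it, each molecule on its own: the energies and the saddle point come from the RGD1 data set, which assigned the saddle point to this reaction with a trained classifier and reports no path followed from it at a DFT level. Ours are the bond orders (Wiberg, IAO basis) and the IAO charges, at B3LYP-D3(BJ)/def2-SVP on the set's geometries.

Take the geometry of the ring before any energy. For the new bond, the optimised saddle point has a C6-O7 distance of 1.70 Å at the transition state. On that length: the forecast of 2.00 Å for C6-O7 is 0.30 Å longer than the calculated value. Next to it in the ring stands a C8-C6 distance of 1.73 Å. The forecast of 2.10 Å for C8-C6 is 0.37 Å longer than the calculated value. The third changing bond appears with a C3-O7 distance of 2.05 Å.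

Lengths are one measure; bond orders are the other. The Wiberg analysis shows C6-O7 with a bond order of 0.56 and C8-C6 with a bond order of 0.68. For the bond from C3 to the oxygen, the bond order of C3-O7 at the transition state, 0.33, is smaller than that of C8-C6, 0.68. The bond between the two carbons of the future alkene is found as C3-C8 with a bond order of 1.25 at the transition state. Expressed as shares, C6-O7 has made 51% of its change in bond order, and C8-C6 has made 32% of its change in bond order. For the remaining bond, C3-O7 has made 66% of its change in bond order. Averaging over them, the three forming and breaking bonds have made 50% of their change in bond order on average. As to where the saddle point stands between the two sides, the blind forecast that the transition state would be central holds: the transition state is central.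

Now the energies. The two sides differ by a 19.7 kcal/mol reaction energy. At this level, with the products taken separately, the reaction is further uphill than the forecaster expected. For the way back, the data set has a reverse barrier of 53.4 kcal/mol above the separate products. In the forward direction the calculation arrives at a barrier above the reactant that comes to 73.1 kcal/mol. Concerning that height, the blind forecast of 50.0 kcal/mol for the barrier lies 23.1 kcal/mol under the calculated value.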